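What bonds have to change in `C[C:9]1=[C:8](c2ccccc2F)[CH2:5][S:1](=O)(=O)[CH2:3]1>>C[C:9]([C:8](c1ccccc1F)=[CH2:5])=[CH2:3].O=[S:1]=O`, and how high is the barrier to that change?

Take the bonds that have to break: C5-S1 breaks and C3-S1 breaks, so S1 leaves the carbon skeleton and carries its two oxygens with it. On the carbon side, C5-C8 rises to a double bond, C9-C3 rises to a double bond, and C8-C9 drops to a single bond.

Now look at the drawing itself, so that those changes have a place. The reactant is a five-membered ring, and reading round it gives S1, C3, C9, C8 and C5. S1 is a sulfone sulfur with two oxygens on it, and its two ring neighbours are the methylene carbons C3 and C5. The other two ring atoms, C8 and C9, share the one carbon-carbon double bond of the ring. C9 bears a methyl group and C8 bears the ortho-fluorophenyl group.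

Next read the product along its chain. C5 is a methylene end, doubly bonded to C8. C8 is singly bonded to C9, and C9 is doubly bonded to C3, the other methylene end. That chain of four carbons is a diene, with the ortho-fluorophenyl group still on C8 and the methyl group still on C9. The second product is sulfur dioxide, which is S1 with its two oxygens and holds no carbon at all.

Notice what the drawing tells you here: no two atoms that were apart in the reactant become joined. The four carbons stay linked in the same sequence, and what changes among them is where the double bonds stand. The height you asked about belongs to one step, with one saddle point between the sulfone and its two products.

Each number in a solvent rests on single points at the gas-phase geometries, in electronic energy at B3LYP-D3(BJ)/def2-SVP, and is set against the gas phase; the barrier is counted from the minimum at the reactant end of the path; up to 0.5 kcal/mol counts as about the same. For this step the calculation gives a barrier of 20.2 kcal/mol in the gas phase. The conductor-like model raises the barrier by 2.0 kcal/mol in acetonitrile and raises it by 1.2 kcal/mol in toluene. SMD raises the barrier by 2.3 kcal/mol in acetonitrile and raises it by 1.5 kcal/mol in toluene. For each solvent the two continuum models, the conductor-like one and SMD, give barriers within 0.5 kcal/mol of each other. By charge is meant the IAO charge. The labelled atoms are the sulfur S1 and the four ring carbons C3, C5, C8 and C9, and at them C5-S1 and C3-S1 break, C5-C8 and C9-C3 rise to double bonds, and C8-C9 drops to a single bond. The labelled atoms bear 0.65 e less charge, whatever its sign, at the transition state than at the reactant end of the path. Of every 100 steps computed alike whose labelled atoms bear over 0.10 e less charge, signs aside, at the transition state, acetonitrile in the conductor-like model lowers the barrier in 31, leaves it about the same in 37 and raises it in 32: this step is one of the 32 with the higher barrier; in SMD acetonitrile raises this step's barrier. B3LYP-D3(BJ)/def2-SVP puts this step's gas-phase barrier too low: on the same geometries ωB97M-V/def2-TZVP gives 35.1 kcal/mol.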